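`Fc1cccc([C:7]#[N+:3][O-:6])c1.C[C:9]#[C:2]CO>>C[c:9]1[o:6][n:3][c:7](-c2cccc(F)c2)[c:2]1CO`

`CC(C)[C:7]#[N+:3][O-:6].C[C:9]#[C:2]CO>>CC(C)[c:7]1[n:3][o:6][c:9](C)[c:2]1CO`

The pair shown is made of two reactions of a single class: each time, from left to right as drawn, a 1,3-dipolar cycloaddition of a nitrile oxide to an alkyne.

Both the 3-fluorophenyl member and the isopropyl member take the same alkyne on the left-hand side: C9 carries a methyl group, C2 carries a hydroxymethyl group, and the triple bond runs between those two carbons. Its partner on the left-hand side is in each case a nitrile oxide, a chain of C7, N3 and O6, with a triple bond between C7 and N3, a plus charge on N3 and a minus charge on O6. On the right-hand side of each reaction stands one neutral molecule, built around a five-membered ring of O6, N3, C7, C2 and C9. Two bonds form, C7-C2 and O6-C9, and these new bonds join the two molecules of the left-hand side. The two triple bonds are gone as drawn: C7 and N3 stay bonded, as do C2 and C9, now as bonds of the ring. No pair of atoms bonded on the left-hand side is parted on the right-hand side.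

The one group changed is the group on C7. In the 3-fluorophenyl member it is a benzene ring bearing a fluorine; in the isopropyl member it is a three-carbon group attached through its central carbon. On both sides this group sits on an atom whose bonds change: the end carbon of the chain on the left, the ring carbon between N3 and C2 on the right. The fluorine sits further off, with one ring carbon between its own carbon and the carbon attached to C7.

Either member's reaction energy is a difference between the separate, relaxed molecules of the two sides: right-hand side less left-hand side; reaction energies are ranked with their signs, the more negative being the lower, and not ranked at 1.0 kcal/mol or less apart; neither the kind of energy nor the level changes: each number is an electronic reaction energy at B3LYP-D3(BJ)/def2-SVP; in the solvent model no structure is relaxed again: reactants and products stand as optimised in the gas phase.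

In the gas phase the reaction energy of the 3-fluorophenyl member is -83.3 kcal/mol and that of the isopropyl member -83.0 kcal/mol: a difference of 0.3 kcal/mol, too close to call.

Taken in a conductor-like polarizable continuum model of acetonitrile, the reaction energy is -82.1 kcal/mol in the 3-fluorophenyl member's case and -80.9 kcal/mol in the isopropyl member's, so that the 3-fluorophenyl member lies 1.2 kcal/mol lower.

Run the isopropyl member's reaction forwards and the 3-fluorophenyl member's backwards, on paper: the energy of that exchange is the isopropyl member's reaction energy less the 3-fluorophenyl member's.

The shifts from the gas phase to the conductor-like model of acetonitrile are +1.2 kcal/mol (the 3-fluorophenyl member) and +2.1 kcal/mol (the isopropyl member); the difference between the two changes by 0.9 kcal/mol, from +0.3 kcal/mol to +1.2 kcal/mol.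

For 245 counted pairs from 172 reactions of the class, the median shift of a reaction energy is 2.1 kcal/mol in size, the median change of a difference 0.4 kcal/mol; eight in ten differences change by 0.9 kcal/mol or less; 156 pairs can be ranked in the gas phase, and in the conductor-like model of acetonitrile the ranking is unchanged in 139, reversed in none and lost, as too close, in 17; this pair is one of the pairs counted for the class.

In the case of one more pair from this class, the difference in the gas phase serves as the estimate in the conductor-like model of acetonitrile, to within 0.9 kcal/mol eight times out of ten; of the 156 ranked pairs the ranking survives in 139; single reaction energies are shifted at least twice as much, 2.1 kcal/mol against 0.4 kcal/mol in the median; the counts compare one setting with the other and give no verdict on the continuum model.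

Held against that rule, this pair's difference changes by 0.9 kcal/mol, within the rule's 0.9 kcal/mol; the call is too close in the gas phase; in the conductor-like model of acetonitrile the lower reaction energy belongs to the 3-fluorophenyl member.

How often such an estimate holds was counted on some computed cases of the class; for further cases it may hold less often.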